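Question: what has to happen to the bonds between the labelled atoms in `CC[C@@:7]1(CC(=O)OC)[CH2:6][C:9](=O)[O:1]1>>CC[C:7](CC(=O)OC)=[O:1].O=[C:9]=[CH2:6]`?

Answer: C6-C7 and O1-C9 have to break, while C6-C9 rises to a double bond and C7-O1 rises to a double bond. As drawn, from left to right, this step is a [2+2] cycloreversion of a beta-lactone to a ketene and a carbonyl compound.

The reactant `CC[C@@:7]1(CC(=O)OC)[CH2:6][C:9](=O)[O:1]1` holds a four-membered ring made of O1, C9, C6 and C7: O1 is joined to C7 and C9, and C6 is joined to C7 and C9. C9 is the carbonyl carbon of the lactone, and besides C6 and O1 it carries a doubly bonded oxygen outside the ring, an atom without a label. C6 is a ring methylene that bears two hydrogens and no other group. C7 is a stereocentre as drawn and carries four different groups: O1, C6, an ethyl group and a methylene linked to a methyl ester group. The ethyl group and the ester arm lie outside the ring, and their bonds take no part in the change; the ester carbon stands two bonds away from C7. In the ring, C6-C7 and O1-C9 lie opposite each other, so breaking both divides the ring into two molecules.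

In `CC[C:7](CC(=O)OC)=[O:1]`, C7 now bears a double bond to O1, with the ethyl group and the ester arm as its two other substituents, and the stereocentre is gone. In `O=[C:9]=[CH2:6]`, C9 keeps its outer oxygen and now has a double bond to C6, and C6 keeps its two hydrogens.

Barriers from the reactant at its lowest located minimum, in electronic energy, in the gas phase, on geometries optimised at B3LYP-D3(BJ)/def2-SVP. -1.0 kcal/mol: by so much this step's barrier moves from B3LYP/def2-SVP, 52.1 kcal/mol, to B3LYP-D3(BJ)/def2-SVP, 51.1 kcal/mol. For that change the class's median is -0.6 kcal/mol over 164 steps computed alike; eight of ten lie between -1.1 kcal/mol and 0.0 kcal/mol; this step lies inside that span. A next step of this class computed alike: its barrier at B3LYP/def2-SVP plus the class's median, give or take 0.6 kcal/mol, is what to expect at B3LYP-D3(BJ)/def2-SVP: it held in eight of ten or more of these steps. On this step itself 52.1 kcal/mol with the median added gives 51.5 kcal/mol, 0.4 kcal/mol from the 51.1 kcal/mol at B3LYP-D3(BJ)/def2-SVP: within that allowance; taken as it is, the barrier at B3LYP/def2-SVP misses that at B3LYP-D3(BJ)/def2-SVP by 1.0 kcal/mol; this step is itself among the 164 steps counted.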